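`Cl[C:9]#[N+:2][O-:7].COC[C:8](C(C)(C)C)=[S:1]`

I start with the drawing. On the left stands a small molecule of three heavy atoms in a row, with a chlorine at one end. C9 carries the chlorine and is triple-bonded to N2. N2 has only C9 and O7 as neighbours and carries a formal plus charge. O7 carries a formal minus charge. The partner has a thiocarbonyl group, with S1 double-bonded to C8. C8 carries a tert-butyl group and a methoxymethyl group, and it has no hydrogen. The methoxy oxygen stands one carbon away from C8.

Here is the reaction as drawn: `Cl[C:9]#[N+:2][O-:7].COC[C:8](C(C)(C)C)=[S:1]>>COC[C@:8]1(C(C)(C)C)[O:7][N:2]=[C:9](Cl)[S:1]1`.

As drawn, from left to right, this step is a 1,3-dipolar cycloaddition of a nitrile oxide to a thiocarbonyl group.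

Now I follow the atoms across the arrow. S1 ends up on C9. O7 ends up on C8. So C9-S1 forms and O7-C8 forms: two new bonds. The drawn product holds a ring of five atoms. Going round it, I read C8, O7, N2, C9, S1 and back to C8. C9 keeps its chlorine. C8 keeps both of its groups and now has four different neighbours. S1-C8 drops to a single bond. C9-N2 is drawn triple on the left and double on the right. The formal charges on N2 and O7 are gone in the product.

That is all the drawing gives me. Energies and bond orders have to come from the calculation. For these, energies are given in electronic energy at B3LYP-D3(BJ)/def2-SVP in the gas phase and a barrier is counted from the complex of the two partners, unless something else is named. Also, the bond orders are of Wiberg's kind, in the IAO basis.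

I take the distances C9-S1 and O7-C8 as my guide. The point at 1% of the stretch of the path in which the bonds change has an electronic energy at B3LYP-D3(BJ)/def2-SVP in the gas phase of 1.8 kcal/mol above the complex of the two partners, with 2.83 Å for C9-S1 (bond order 0.06), 2.69 Å for O7-C8 (0.06).

Where does the transition state lie? The transition state is reached at 24% of the stretch of the path in which the bonds change.

How far have C9-S1 and O7-C8 moved in bond order there? At the transition state the two forming bonds stand, on average, at 17% of their change in bond order; under 40% counts as early and over 60% as late, so it is early; the per cent of the stretch measures something else, the place on the way.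

How high is the barrier? The calculation gives a 3.2 kcal/mol barrier in electronic energy above the complex of the two partners at B3LYP-D3(BJ)/def2-SVP in the gas phase. Right beside it stands a 5.6 kcal/mol barrier in electronic energy above the complex of the two partners at ωB97M-V/def2-TZVP//B3LYP-D3(BJ)/def2-SVP in the gas phase.

The path has a single stage.

I return to C9-S1 and O7-C8. The point at 75% of the stretch of the path in which the bonds change has an electronic energy at B3LYP-D3(BJ)/def2-SVP in the gas phase of 17.7 kcal/mol below the complex of the two partners, with 1.99 Å for C9-S1 (bond order 0.84), 1.89 Å for O7-C8 (0.64). At 75% of that stretch the path is not yet at its end: the energy there lies 24.3 kcal/mol above the minimum at the product end of the path. The step as computed has a reaction energy that comes to -42.0 kcal/mol in electronic energy between the minima at the two ends of the path at B3LYP-D3(BJ)/def2-SVP in the gas phase. This step's reaction energy is better taken from ωB97M-V/def2-TZVP, which on the same geometries gives -51.2 kcal/mol.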